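`[H]/[N:6]=[C:3](\N)[C:4](C)=[C:7](C)C`

How do I read this ring closure from its structures, and which way and how far is the barrier of this step corrected?

Begin with the drawing: an amino group and an imine nitrogen share C3, C4 carries one methyl group, and C7 carries two: `[H]/[N:6]=[C:3](\N)[C:4](C)=[C:7](C)C>>C[C:4]1=[C:3](N)[NH:6][C:7]1(C)C`. What changes in this step is this: a carbon-nitrogen bond forms, a carbon-carbon single bond becomes a double bond, a carbon-carbon double bond becomes a single bond and a carbon-nitrogen double bond becomes a single bond; the class of this step holds steps that start from one molecule, taken from a public data set and computed anew, that share one pattern of such changes with it. The sorting looks at the changing bonds and at which of them share an atom, at nothing beyond in the molecule; the members hold up to 9 non-hydrogen atoms.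

The reactant is an open chain: N6 carries one hydrogen and is doubly bonded to C3, C3 is singly bonded to C4, and C4 is doubly bonded to C7. N6 and C7 are the ends of this stretch of four atoms, and at the saddle point the reacting atoms form a ring of four. C7-N6 forms, joining the two ends. C4-C7 drops to a single bond, C3-C4 rises to a double bond, and C3-N6 drops to a single bond.

The ring in `C[C:4]1=[C:3](N)[NH:6][C:7]1(C)C` is new: four-membered, built of N6, C3, C4 and C7. In it N6 is a ring nitrogen bearing one hydrogen, C3 bears the amino group, C4 the methyl group, and C7 both methyl groups.

In this class one molecule passes through the saddle point; level, geometries and harmonic frequencies: B3LYP-D3(BJ)/def2-SVP, gas phase; both barriers count from the minimum at the reactant end of the path. To the electronic barrier is added the change in zero-point energy, the energy that a molecule's vibrations keep even at absolute zero. In electronic energy the barrier is 43.4 kcal/mol, with zero-point energy 42.5 kcal/mol: this step's correction comes to -0.9 kcal/mol. 212 steps counted for the class: a median correction of -1.3 kcal/mol, four in five between -2.0 kcal/mol and -0.8 kcal/mol; this step's correction lies inside that range. Taking 1.3 kcal/mol off the electronic barrier of each of these steps gave the one with zero-point energy to within 0.7 kcal/mol in at least four cases in five: the margin to keep. Here: 42.1 kcal/mol with the median correction, 42.5 kcal/mol by the calculation: 0.4 kcal/mol apart, inside the margin.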